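`C[Si](C)(C)[O:8][C:2][CH3:4]`

How far has H4 travelled between C4 and C2 when the step reaches its transition state?

Here is the step as drawn: `C[Si](C)(C)[O:8][C:2][CH3:4]>>C[Si](C)(C)[O:8][CH:2]=[CH2:4]`. The step drawn here, read from left to right, is a 1,2-shift of hydrogen in a singlet carbene.

I take the left side. C2 is bonded to O8 and C4, and to nothing else. O8 carries the trimethylsilyl group. C4 carries three hydrogens, and one of them is H4. Now the right side. C2 holds the former H4, and C4 keeps two hydrogens. So one bond forms, H4-C2, and one breaks, H4-C4. C4-C2 rises to a double bond. C2-O8 is drawn single on both sides. Silicon and its three methyl groups take no part in the drawn changes.

My questions are fixed now. Where does H4 sit at the transition state? How far has each bond come? What happens between the two carbons and at O8? Does the charge on H4 or C2 change? How high is the climb, and where does the step end?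

I start with the distances. The two ends of the path carry an H4-C4 distance of 1.11 Å at the reactant end of the path and an H4-C2 distance of 1.10 Å at the product end of the path. Those are my reference points. The transition state has H4-C2 at 1.32 Å and H4-C4 at 1.33 Å at the transition state.

I turn to bond orders. By bond order is meant the Wiberg bond order in the IAO basis, by charge the IAO charge, at B3LYP-D3(BJ)/def2-SVP. The transition state has H4-C2 with a bond order of 0.46 at the transition state and H4-C4 with a bond order of 0.45. H4-C2 has covered 49% of the way to its product bond order. H4-C4 has covered 51% of the way to its product bond order. The two forming and breaking bonds have made 50% of their change in bond order on average, and this is a central transition state. Along the path the bonds change in one stage.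

Next, the heavy atoms. Here I read C4-C2 with a bond order of 1.49 at the transition state beside C2-O8 with a bond order of 1.18.

Now the charge on the moving atom. I put H4 with a charge of 0.16 e at the reactant end of the path beside H4 with a charge of 0.23 e at the transition state. For the carbon that receives it, I put C2 with a charge of 0.01 e at the reactant end of the path beside C2 with a charge of -0.07 e at the transition state.

The energy is all that remains. Energies are given in free energy (harmonic, 1 M) at ωB97M-V/def2-TZVP//B3LYP-D3(BJ)/def2-SVP in the gas phase, unless something else is named, and a barrier is counted from the minimum at the reactant end of the path. How high is the climb? The calculation gives a barrier in free energy (harmonic, 1 M) above the minimum at the reactant end of the path at ωB97M-V/def2-TZVP//B3LYP-D3(BJ)/def2-SVP in the gas phase that comes to 21.4 kcal/mol. Where does the step end? It ends with a -46.3 kcal/mol reaction energy in free energy (harmonic, 1 M) between the minima at the two ends of the path at ωB97M-V/def2-TZVP//B3LYP-D3(BJ)/def2-SVP in the gas phase.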